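The question is which bonds are new and which are gone in the step `C[C:4]#[N+:8][N-:9][C:6](c1ccccc1Cl)=[CH2:2]>>C[C:4]1=[N:8][N:9]=[C:6](c2ccccc2Cl)[CH2:2]1`. On the reactant side, C4 carries a methyl group, C6 carries a phenyl ring with a chlorine atom ortho to the point of attachment, and C2 is a methylene end with two hydrogens. As drawn, from left to right, this step is a 1,5-electrocyclisation of an N-vinyl nitrile imine. The reactant, `[CH2:2]=[C:6]([N-:9][N+:8]#[C:4]C)c1ccccc1Cl`, is an open chain of five atoms in a row, C2, C6, N9, N8 and C4, with a formal positive charge on N8 and a formal negative charge on N9. C6-C2 is drawn double and C4-N8 triple. The product, `C[C:4]1=[N:8][N:9]=[C:6](c2ccccc2Cl)[CH2:2]1`, is a molecule with a ring of five atoms. The one new bond is C4-C2, which joins the two ends of the chain and closes that ring. No bond between two atoms is lost outright. The drawn multiplicities change in the same step: C4-N8 drops to a double bond, C6-C2 drops to a single bond, and N9-C6 rises to a double bond. The formal charges on N8 and N9 are gone on the product side. Both reaction energies are taken between the reactant and the product, each at its lowest located minimum, the reactant side's energy being taken off the product side's; the class is one in which one molecule becomes another; geometries, harmonic frequencies and energies are all computed at B3LYP-D3(BJ)/def2-SVP in the gas phase. This step's reaction energy: -43.6 kcal/mol in electronic energy, -41.9 kcal/mol with zero-point energy; the correction is +1.7 kcal/mol. Every vibration keeps some energy even at absolute zero, its zero-point energy; the number of molecules stays the same, so no free motion is traded for vibration: the correction comes from vibrations that have grown stiffer or softer. Over 14,077 computed steps of every class in which one molecule becomes another (up to 26 non-hydrogen atoms), around a median of 0.0 kcal/mol, four in five of the corrections lie from -0.9 kcal/mol to +1.8 kcal/mol; a step of an unknown class can go by its electronic reaction energy alone, give or take 1.8 kcal/mol. Set apart as this class, 133 counted steps show a median correction of +1.5 kcal/mol, with +1.2 kcal/mol to +1.7 kcal/mol for four in five; this step lies at the upper end of that range. On a further step of the class the estimate of the reaction energy with zero-point energy is its electronic reaction energy plus 1.5 kcal/mol, give or take 0.3 kcal/mol, that range's farthest reach from its median; it is the correction's spread that the margin measures: how accurate the reaction energy is at this level is another matter. On this step the coarser rule adds nothing: -43.6 kcal/mol against -41.9 kcal/mol computed, 1.7 kcal/mol apart, inside the coarser rule's margin of 1.8 kcal/mol. By the class's median, -43.6 kcal/mol plus 1.5 kcal/mol, the estimate for this step is -42.1 kcal/mol: a gap of 0.2 kcal/mol to the computed -41.9 kcal/mol, inside the class's margin of 0.3 kcal/mol; of the two the class's rule lands nearer. This step's electronic reaction energy is better taken from ωB97M-V/def2-TZVP, which on the same geometries gives -52.9 kcal/mol.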